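Begin with the rings of `n1(nc(C#N)c2ncc(nc21)N1C[CH:7](C1)[C@H:6]1[CH2:2][CH2:4][CH2:5][N:8]([CH2:1]1)[CH2:3]C#N)[C@@H](c1c(Cl)cc(Cl)cc1)C`. A pyrazole is fused to a pyrazine, and together they form the core. One pyrazole nitrogen carries a carbon bearing a methyl group and a benzene ring with chlorine atoms, and a pyrazole carbon carries a cyano group. The pyrazine is bonded to the nitrogen of an azetidine, and C7 of that azetidine is bonded to C6 of a piperidine.

Which ring moves, then? No bond forms or breaks: this is a piperidine ring passing out of its chair. Trace it yourself: C1 alone bridges C6 and N8 on one side, while C5, C4 and C2 link them on the other. C1, C5, C4 and C2 are plain methylene groups, and only C6 and N8 carry anything. C6 holds C7, and with it the azetidine and the whole fused core beyond. N8 holds C3, the carbon of a cyanomethyl group. Both geometries and energies were taken from a neural network potential named OrbMol v2.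

The drawing leaves three things open for you. Which way do those groups point at the start? What shape does the ring reach? And what does the journey cost?

Take the first question. The chair is the one in which C7 on C6 is axial and C3 on N8 is equatorial. The path starts from this chair, which need not be the lower one. Now the second. The ring starts as a chair and ends as a twist-boat. The other chair lies beyond this step and was not computed.

How does the ring look along the way? At the transition state the ring's puckering amplitude comes to 0.60 Å; it is 0.58 Å in the chair and 0.80 Å in the twist-boat. The potential imitates ωB97M-V/def2-TZVPD. And what happens at the nitrogen? The angle sum at N8 goes from about 335° in the chair to 333° in the transition state and to about 340° in the twist-boat.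

That leaves the cost. Barriers count from the starting minimum, as gas-phase electronic energy. The ring must climb a 9.1 kcal/mol barrier. The barrier is that of one initial conformer. The end lies 4.1 kcal/mol above the start. From the twist-boat, you face 5.0 kcal/mol for the reverse step.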